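Let us put both reactants on the board: `[CH2:7]=[CH:1][CH2:9][C@:3](C)([CH:5]=[CH2:4])C(=O)CC` and `[CH2:7]=[CH:1][CH2:9][C@:3](C)([CH:5]=[CH2:4])C1OCCO1`. C3 is a quaternary carbon. It carries a methyl group, a vinyl arm through C5 and an allyl arm through C9. Its fourth substituent is what we change: a propanoyl group, attached through its carbonyl carbon, or a dioxolanyl group, attached through the ring carbon that stands between the ring oxygens. The varied group sits directly on an atom that loses a bond. C9-C3 breaks, C7-C4 forms, and the six reacting atoms form a ring in a boat transition state in both members.

From the structures one would ask what C3 should become on the way to that transition state. The forecaster reasoned that C3 would take on partly radical allylic character as C9-C3 stretched. The forecaster expected the propanoyl carbonyl to conjugate with this developing fragment and spread it onto oxygen, and it reasoned that the reactant would gain nothing from this with its carbonyl on a saturated carbon. The forecaster judged that the dioxolanyl group would offer no pi system and would act only weakly through its oxygens. The forecaster expected the propanoyl member to have the lower barrier, and it guessed a figure for the gap.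

The level is ωB97M-V/def2-TZVP//B3LYP-D3(BJ)/def2-SVP in the gas phase and the energies are given in electronic energy, unless something else is named; a barrier is counted from the reactant at its lowest located minimum. On the order of the two barriers, the blind forecast that the propanoyl member would have the lower barrier holds: the barrier in electronic energy above the reactant at its lowest located minimum at ωB97M-V/def2-TZVP//B3LYP-D3(BJ)/def2-SVP in the gas phase for the 1,3-dioxolan-2-yl member, 48.9 kcal/mol, is higher than that for the propanoyl member, 44.6 kcal/mol. The blind forecast of 3.0 kcal/mol for the gap by which the propanoyl member would lie below the other, both barriers taken in electronic energy above the reactant at its lowest located minimum at ωB97M-V/def2-TZVP//B3LYP-D3(BJ)/def2-SVP in the gas phase, came out 1.3 kcal/mol too small, which counts as a hit. In the calculation, the barrier in electronic energy above the reactant at its lowest located minimum at ωB97M-V/def2-TZVP//B3LYP-D3(BJ)/def2-SVP in the gas phase of the 1,3-dioxolan-2-yl member lies 4.3 kcal/mol above that of the propanoyl member.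

Now we go to the two transition states and take the bonds one at a time. Bond orders are Wiberg bond orders in the IAO basis and charges are IAO charges, at B3LYP-D3(BJ)/def2-SVP. The varied group stands on C3. The bond to ask about next is C9-C3, and we set it beside its partner in each member: at the transition state of the propanoyl member, C9-C3 is further along than C7-C4, and at the transition state of the 1,3-dioxolan-2-yl member, C9-C3 is further along than C7-C4. Comparing the two boats, the two members are about the same in the share of its change in bond order that C9-C3 has made, the charge on C7, the charge on C9 and the charge on C4, all at the transition state.

C7-C4 closes the ring at the other end. The share of its change in bond order that C7-C4 has made at the transition state of the 1,3-dioxolan-2-yl member, 38%, is larger than that at the transition state of the propanoyl member, 30%. Then we look at the atom that carries the group itself: the charge on C3 at the transition state of the propanoyl member, -0.03 e, is more negative than that at the transition state of the 1,3-dioxolan-2-yl member, 0.00 e. As for the place on the path, the transition state is central in both members.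

In each product C3-C5 has risen to a double bond, with the varied group on C3; C1-C9 has also risen to a double bond, and C7-C1 and C5-C4 have dropped to single bonds. Comparing the two ends of the step, the reaction energy in electronic energy between the separate, relaxed molecules of the two sides at ωB97M-V/def2-TZVP//B3LYP-D3(BJ)/def2-SVP in the gas phase for the propanoyl member, -1.7 kcal/mol, is lower than that for the 1,3-dioxolan-2-yl member, 1.1 kcal/mol. For the method that gave the structures themselves, the barrier in electronic energy above the reactant at its lowest located minimum at B3LYP-D3(BJ)/def2-SVP in the gas phase for the propanoyl member, 34.3 kcal/mol, is lower than that for the 1,3-dioxolan-2-yl member, 40.1 kcal/mol.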